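`[BH3-:9][NH3+:5].FC(F)[C:1](c1ccccc1Cl)=[O:8]>>[BH2:9][NH2:5].FC(F)[C@H:1](c1ccccc1Cl)[OH:8]`

`[BH3-:9][NH3+:5].N#Cc1ccc([C:1](C(F)F)=[O:8])cc1>>[BH2:9][NH2:5].N#Cc1ccc([C@@H:1](C(F)F)[OH:8])cc1`

The two reactions shown share their class: either one, taken from left to right as drawn, is a transfer of two hydrogens from an amine borane to a carbonyl group.

One group separates the two structures: the aryl ring on C1 carries a chlorine in the 2-chlorophenyl member and a cyano group in the 4-cyanophenyl member. The named atoms and their bond changes are the same in both members.

Left-hand side: two separate molecules. One is the amine borane, with B9 bonded to N5, H9 among the hydrogens on B9 and H5 among those on N5; the drawing gives B9 a negative and N5 a positive formal charge. The other is the ketone, where C1 is double-bonded to O8 and also carries a difluoromethyl group and the ring.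

Right-hand side: again two molecules. B9 and N5 each have two hydrogens and no formal charge, and the other molecule is a secondary alcohol. New on the right are H9-C1 and H5-O8. Gone are B9-H9 and H5-N5. C1-O8 drops to a single bond. C1 has four neighbours here, the former H9 being the new one, and is drawn as a stereocentre.

Where the change sits: on both sides the ring is bonded directly to C1, an atom whose bonds change. In the 2-chlorophenyl member the chlorine stands on the ring carbon next to the one bonded to C1. In the 4-cyanophenyl member the cyano group stands on the ring carbon opposite that one.

One definition serves both members: right-hand side less left-hand side, taken between the separate, relaxed molecules of the two sides; structures are not part of the comparison: reactants and products are those of B3LYP-D3(BJ)/def2-SVP, and so are the harmonic frequencies; which member has the lower, that is the more negative, reaction energy is said only for differences above 1.0 kcal/mol; the reaction energies compared come from the single level B3LYP-D3(BJ)/def2-SVP, for the gas phase; a molecule's zero-point-corrected energy takes in, beside the electronic energy, the energy that its harmonic vibrations keep at absolute zero. In electronic energy, -27.6 kcal/mol is computed as the reaction energy of the 2-chlorophenyl member, -23.9 kcal/mol as that of the 4-cyanophenyl member; the 2-chlorophenyl member's reaction energy is the lower of the two, by 3.7 kcal/mol. In the zero-point-corrected energy the 2-chlorophenyl member shows a reaction energy of -26.2 kcal/mol, the 4-cyanophenyl member one of -22.7 kcal/mol: a difference of 3.5 kcal/mol, and the 2-chlorophenyl member lies lower. Subtracting the 2-chlorophenyl member's reaction energy from the 4-cyanophenyl member's gives the energy of a formal exchange: the 4-cyanophenyl member's reaction forwards, the 2-chlorophenyl member's backwards. From electronic energy to the zero-point-corrected energy, +1.4 kcal/mol is the shift of the 2-chlorophenyl member's reaction energy and +1.2 kcal/mol that of the 4-cyanophenyl member's; the difference reads +3.7 kcal/mol in electronic energy and +3.5 kcal/mol in the zero-point-corrected energy and so changes by 0.2 kcal/mol. From 249 reactions of this class 271 pairs were formed and counted: this change of the kind of energy shifts a reaction energy by 1.5 kcal/mol and the difference within a pair by 0.2 kcal/mol, median sizes; in eight pairs out of ten the difference changes by at most 0.4 kcal/mol; of 198 pairs with a lower member in electronic energy, that member is still the lower in the zero-point-corrected energy in 186, the other one in none, and the call is too close in 12; this pair was itself counted. On a further pair from this class, the difference in electronic energy serves as the estimate in the zero-point-corrected energy, to within 0.4 kcal/mol eight times out of ten; of the 198 ranked pairs the ranking survives in 186; single reaction energies are shifted at least twice as much, 1.5 kcal/mol against 0.2 kcal/mol in the median; the 0.4 kcal/mol reflects how the differences scatter, not how accurate the harmonic treatment is. In this pair the difference changes by 0.2 kcal/mol, within the rule's 0.4 kcal/mol; in electronic energy as in the zero-point-corrected energy, the lower reaction energy belongs to the 2-chlorophenyl member.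

How often such an estimate holds was counted on some computed cases of the class; for further cases it may hold less often.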